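How close can somebody get to the barrier and the transition state of this step with nothing but the structures to go on?

Let us begin with what the forecaster could see, and what it could not. It saw the two molecules, the product, the bonds that change, the level and the medium, and it knew what was being asked. It saw no energy, no distance and no bond order from the calculation. So let us look at the same drawing that it had.

The step is drawn as `N#Cc1ccc([N:2]=[N+:8]=[N-:1])cc1.c1coc([C:9]#[CH:4])n1>>N#Cc1ccc(-[n:2]2[n:8][n:1][cH:4][c:9]2-c2ncco2)cc1`.

The step drawn here, read from left to right, is a 1,3-dipolar cycloaddition of an azide to an alkyne.

In this drawing, partner A is `N#Cc1ccc([N:2]=[N+:8]=[N-:1])cc1`, which bears N1, N2 and N8, and partner B is `[CH:4]#[C:9]c1ncco1`, which bears C4 and C9.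

Read the left side slowly. One molecule has a chain of three nitrogens, N2, N8 and N1, and N2 is bonded to a benzene ring with a cyano group in the para position. The other molecule has a carbon-carbon triple bond between C9 and C4. C9 is bonded to the oxazole ring, and C4 carries a hydrogen. Two bonds form, N2-C9 and N1-C4. The product has a five-membered ring of three nitrogens and two carbons, with the aryl group and the oxazole ring on neighbouring ring atoms.

From here we follow the forecaster's thinking. The forecaster thought the barrier should be that of a step with no catalyst. It reasoned that the cyano group would lower the highest occupied orbital of the azide. It also reasoned that the oxazole ring would pull electron density from the alkyne. The forecaster concluded that both partners would be poor in electrons, and that the orbitals should offer scant extra help. It then guessed a value for the barrier above the complex of the two partners.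

For the geometry, the forecaster reasoned that the aryl group on N2 would meet the oxazole ring on C9. It expected N2-C9 to be the longer and less developed of the two new bonds, and it expected N1-C4 to be the shorter. Both distances should stay well above those of finished single bonds. The forecaster pictured both new bonds at a middling stage, and it assumed that the stabilisation of the new ring would still lie ahead. It expected a central transition state.

Now we can go through the calculation, one question at a time, and the geometry comes first.

The optimised saddle point has an N2-C9 distance of 2.30 Å at the transition state.

The forecast of 2.35 Å for N2-C9 turned out 0.05 Å too long, which counts as a hit.

The second new bond appears in the same structure with an N1-C4 distance of 2.05 Å.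

The forecast of 2.15 Å for N1-C4 turned out 0.10 Å too long, which counts as a hit.

For comparison, the closed ring has an N2-C9 distance of 1.37 Å at the product end of the path and an N1-C4 distance of 1.36 Å.

Distances alone give only part of the picture, so we need a second measure. By bond order is meant the Wiberg bond order in the IAO basis, by charge the IAO charge, at B3LYP-D3(BJ)/def2-SVP. The saddle point carries a bond order of 0.21 for N2-C9 at the transition state and a bond order of 0.36 for N1-C4. Inside the two partners, the same structure has a bond order of 2.09 for N8-N1 and a bond order of 2.47 for C9-C4. N2-C9 has made 18% of its change in bond order, and N1-C4 has made 27% of its change in bond order. On average the two forming bonds stand at 22% of their change in bond order.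

The blind forecast that the transition state would be central does not hold: the saddle point is early.

Next, look at each partner as a whole. Partner A has taken up 0.04 e of charge at the transition state, and partner B has given up 0.04 e of charge at the transition state.

That leaves the energies. Energies are given in electronic energy at ωB97M-V/def2-TZVP//B3LYP-D3(BJ)/def2-SVP in the gas phase and a barrier is counted from the complex of the two partners, unless something else is named. For the two ends of the path, the calculation has a -63.9 kcal/mol reaction energy at ωB97M-V/def2-TZVP//B3LYP-D3(BJ)/def2-SVP in the gas phase, in electronic energy, between the minima at the two ends of the path.

The climb can be taken apart, because each partner has to change shape. Bending the first one takes 19.5 kcal/mol of electronic energy to distort partner A into its transition-state shape at B3LYP-D3(BJ)/def2-SVP in the gas phase. Bending the second takes 7.8 kcal/mol of electronic energy to distort partner B into its transition-state shape at B3LYP-D3(BJ)/def2-SVP in the gas phase. Once bent, the two meet with an electronic interaction energy of -15.2 kcal/mol between the two distorted partners at the transition state at B3LYP-D3(BJ)/def2-SVP in the gas phase. The 19.5 kcal/mol of electronic energy to distort partner A, the 7.8 kcal/mol of electronic energy to distort partner B and the electronic interaction energy of -15.2 kcal/mol between them add up to the barrier of 12.1 kcal/mol in electronic energy above the separated molecules at B3LYP-D3(BJ)/def2-SVP in the gas phase.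

The figure to close on is a barrier of 25.3 kcal/mol at ωB97M-V/def2-TZVP//B3LYP-D3(BJ)/def2-SVP in the gas phase, in electronic energy, above the complex of the two partners.

The blind forecast of 25.0 kcal/mol for the barrier in electronic energy above the complex of the two partners at ωB97M-V/def2-TZVP//B3LYP-D3(BJ)/def2-SVP in the gas phase turned out 0.3 kcal/mol too low, which counts as a hit.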